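Start with what is drawn on the reacting carbons in `Br/[CH:8]=[CH:9]/[CH:4]=[CH2:3].O=C[C:6](Cl)=[CH2:7]>>O=C[C@@:6]1(Cl)[C@@H:8](Br)[CH:9]=[CH:4][CH2:3][CH2:7]1`: bromine sits on C8, chlorine and a formyl group share C6, and C3 and C7 are plain methylene ends. The step drawn here, read from left to right, is a Diels-Alder reaction. C3-C7 and C8-C6 are the new bonds, and they close a six-membered ring. C4-C9 rises to a double bond, while C3-C4, C9-C8 and C7-C6 each drop to a single bond.

The forecaster reasoned that the formyl group and the chlorine should lower the orbital energy of the alkene partner and bring the barrier below that of plain butadiene with ethylene. It reasoned that the bromine and the quaternary carbon forming at C6 should push the barrier back up. The forecaster reasoned that the step would trade two pi bonds for two sigma bonds and run downhill. The forecaster expected that same quaternary carbon, next to the bromine-bearing C8, to trim the energy released.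

To put numbers on this, unless the sentence names something else, read every energy as electronic energy at ωB97M-V/def2-TZVP on geometries from B3LYP-D3(BJ)/def2-SVP in the gas phase and every barrier as measured from the separated molecules. The calculation gives a barrier of 15.1 kcal/mol at ωB97M-V/def2-TZVP//B3LYP-D3(BJ)/def2-SVP in the gas phase, in electronic energy, above the separated molecules. The blind forecast of 18.0 kcal/mol for the barrier in electronic energy above the separated molecules at ωB97M-V/def2-TZVP//B3LYP-D3(BJ)/def2-SVP in the gas phase proved 2.9 kcal/mol too high.

That same saddle point carries other numbers, depending on the kind of energy quoted. First comes a barrier of 17.0 kcal/mol at ωB97M-V/def2-TZVP//B3LYP-D3(BJ)/def2-SVP in the gas phase, in electronic energy with zero-point energy, above the separated molecules. Then there is a barrier of 16.3 kcal/mol at ωB97M-V/def2-TZVP//B3LYP-D3(BJ)/def2-SVP in the gas phase, in enthalpy, above the separated molecules. Free energy opens with a barrier of 30.1 kcal/mol at ωB97M-V/def2-TZVP//B3LYP-D3(BJ)/def2-SVP in the gas phase, in free energy (harmonic, 1 atm), above the separated molecules. Another treatment of the low modes gives a barrier of 30.9 kcal/mol at ωB97M-V/def2-TZVP//B3LYP-D3(BJ)/def2-SVP in the gas phase, in free energy (low modes after Grimme, 1 atm), above the separated molecules. The standard state of a free energy for dissolved molecules is the fixed concentration at which each species is counted, in place of a fixed gas pressure. On that footing the step has a barrier of 28.2 kcal/mol at ωB97M-V/def2-TZVP//B3LYP-D3(BJ)/def2-SVP in the gas phase, in free energy (harmonic, 1 M), above the separated molecules. The same footing with the other low-mode treatment gives a barrier of 29.0 kcal/mol at ωB97M-V/def2-TZVP//B3LYP-D3(BJ)/def2-SVP in the gas phase, in free energy (low modes after Grimme, 1 M), above the separated molecules.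

The choice of method is the next thing a chemist reading this should check. Level after level on the same structures (the saddle point and the minima on both sides, from B3LYP-D3(BJ)/def2-SVP), the barrier in electronic energy above the separated molecules in the gas phase reads 6.7 kcal/mol at B3LYP-D3(BJ)/def2-SVP, 10.9 kcal/mol at M06-2X/6-31G(d), 5.1 kcal/mol at PBE0-D3(BJ)/def2-SVP, 15.2 kcal/mol at ωB97X-D/def2-TZVP and 15.1 kcal/mol at ωB97M-V/def2-TZVP. Set against the geometry's own level, going from B3LYP-D3(BJ)/def2-SVP to M06-2X/6-31G(d)//B3LYP-D3(BJ)/def2-SVP, in electronic energy in the gas phase, raises the barrier, counted from the separated molecules, by 4.2 kcal/mol. In the same comparison, going from B3LYP-D3(BJ)/def2-SVP to PBE0-D3(BJ)/def2-SVP//B3LYP-D3(BJ)/def2-SVP, in electronic energy in the gas phase, lowers the barrier, counted from the separated molecules, by 1.6 kcal/mol. Last in this group, going from B3LYP-D3(BJ)/def2-SVP to ωB97X-D/def2-TZVP//B3LYP-D3(BJ)/def2-SVP, in electronic energy in the gas phase, raises the barrier, counted from the separated molecules, by 8.5 kcal/mol.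

Solvent comes at the end, with four continuum treatments. Toluene goes first: the barrier, counted from the separated molecules, moves by 0.3 kcal/mol on the way from the gas phase into a conductor-like polarizable continuum model of toluene, at B3LYP-D3(BJ)/def2-SVP, in electronic energy: the two values count as about the same. With its second model, the barrier, counted from the separated molecules, moves by 0.5 kcal/mol on the way from the gas phase into the SMD (solvation model based on density) continuum model of toluene, at B3LYP-D3(BJ)/def2-SVP, in electronic energy: the two values count as about the same. Acetonitrile follows: the barrier, counted from the separated molecules, moves by 0.7 kcal/mol on the way from the gas phase into a conductor-like polarizable continuum model of acetonitrile, at B3LYP-D3(BJ)/def2-SVP, in electronic energy: the two values count as about the same. With its second model, the barrier, counted from the separated molecules, falls by 1.2 kcal/mol on the way from the gas phase into the SMD (solvation model based on density) continuum model of acetonitrile, at B3LYP-D3(BJ)/def2-SVP, in electronic energy.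

The step ends with a -38.7 kcal/mol reaction energy at ωB97M-V/def2-TZVP//B3LYP-D3(BJ)/def2-SVP in the gas phase, in electronic energy, between the minima at the two ends of the path. The geometry's own level gives a -35.0 kcal/mol reaction energy at B3LYP-D3(BJ)/def2-SVP in the gas phase, in electronic energy, between the minima at the two ends of the path. The separated molecules give a -46.4 kcal/mol reaction energy at ωB97M-V/def2-TZVP//B3LYP-D3(BJ)/def2-SVP in the gas phase, in electronic energy, between the separate, relaxed molecules of the two sides. The blind forecast of -36.0 kcal/mol for the reaction energy in electronic energy between the separate, relaxed molecules of the two sides at ωB97M-V/def2-TZVP//B3LYP-D3(BJ)/def2-SVP in the gas phase proved 10.4 kcal/mol too high.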